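What lay before the forecaster was the pair of structures, the bonds that change, the level, the medium and what was asked; no number of the calculation lay before it. The step as drawn is `COC(OC)[C@H:9]([CH:8]=[CH2:1])[O:7][C:2](C(Cl)(Cl)Cl)=[NH:5]>>COC(OC)/[CH:9]=[CH:8]/[CH2:1][NH:5][C:2](C(Cl)(Cl)Cl)=[O:7]`. The step drawn here, read from left to right, is a [3,3]-sigmatropic rearrangement of an allylic imidate to an amide (the Overman type).

The reactant can be read atom by atom. C9 carries O7, a hydrogen, the vinyl unit made of C8 and C1, and a carbon bearing two methoxy groups. O7 is joined to C2, and C2 bears the trichloromethyl group and a double bond to N5, which carries one hydrogen. In the product, N5 is bonded to both C1 and C2, C2 carries a double bond to O7, and the alkene lies between C9 and C8. The N5-C1 bond forms and the O7-C9 bond breaks in the same step. The drawing also shows that C2-O7 rises to a double bond, N5-C2 drops to a single bond, C9-C8 rises to a double bond and C8-C1 drops to a single bond. At the transition state the reacting atoms N5, C2, O7, C9, C8 and C1 make up a ring of six atoms.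

From these structures the forecaster reasoned that the trichloromethyl group would pull electron density from the imidate. It thought that this pull would lower the energy needed to weaken O7-C9, since O7 would gain carbonyl character as that bond loosened. The forecaster concluded that the barrier should be a little lowered by this group. The forecaster pictured a loose transition state. It expected the breaking O7-C9 bond to be stretched and the forming N5-C1 bond to be still long. The forecaster judged the carbon bearing the methoxy groups to be mildly electron-withdrawing, and it reasoned that this carbon would stabilise positive character at C9 poorly. It concluded that the transition state should be fairly synchronous and central.

The first question is the height of the climb. Barriers are counted from the reactant at its lowest located minimum; unless something else is named they are given in electronic energy, in the gas phase, at ωB97M-V/def2-TZVP//B3LYP-D3(BJ)/def2-SVP. The calculation gives a 35.5 kcal/mol barrier in electronic energy above the reactant at its lowest located minimum at ωB97M-V/def2-TZVP//B3LYP-D3(BJ)/def2-SVP in the gas phase. The blind forecast of 26.0 kcal/mol for the barrier in electronic energy above the reactant at its lowest located minimum at ωB97M-V/def2-TZVP//B3LYP-D3(BJ)/def2-SVP in the gas phase came out 9.5 kcal/mol too low. For the step as a whole there is a reaction energy of -16.9 kcal/mol in electronic energy between the separate, relaxed molecules of the two sides at ωB97M-V/def2-TZVP//B3LYP-D3(BJ)/def2-SVP in the gas phase.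

The saddle point of this climb has a single imaginary frequency of 375i cm-1, and the reacting atoms lie there in the chair shape. The path has a single stage. How far has each bond stretched? The breaking bond has O7-C9 measuring 1.45 Å at the reactant end of the path and O7-C9 measuring 1.97 Å at the transition state. The forecast of 2.00 Å for O7-C9 came out 0.03 Å too long, which counts as a hit. For the forming bond the optimised structures have N5-C1 measuring 1.45 Å at the product end of the path and N5-C1 measuring 2.24 Å at the transition state. The forecast of 2.20 Å for N5-C1 came out 0.04 Å too short, which counts as a hit.

Charges and bond orders come next. Charges are IAO charges and bond orders are Wiberg bond orders in the IAO basis, at B3LYP-D3(BJ)/def2-SVP. Around the ring, the oxygen shows O7 with a charge of -0.32 e at the reactant end of the path and O7 with a charge of -0.44 e at the transition state. The nitrogen shows N5 with a charge of -0.49 e at the reactant end of the path and N5 with a charge of -0.44 e at the transition state. The terminal carbon shows C1 with a charge of -0.27 e at the reactant end of the path and C1 with a charge of -0.15 e at the transition state.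

At the saddle point, the two bonds drawn as forming and breaking carry an N5-C1 bond order of 0.28 and an O7-C9 bond order of 0.38. On the imidate side of the ring stand a C2-O7 bond order of 1.37 and an N5-C2 bond order of 1.59. The allyl side has a C9-C8 bond order of 1.37 and a C8-C1 bond order of 1.55. How far along are the bonds that form and break? N5-C1 stands at 28% of its change in bond order, and O7-C9 stands at 57% of its change in bond order. The two forming and breaking bonds have made 43% of their change in bond order on average, with a synchronicity of 0.66 at the transition state. By these bond orders, the transition state is less synchronous than the forecaster expected. N5-C1 makes up 57% of the stretching of the two forming and breaking bonds in the imaginary mode, and O7-C9 makes up 43% of the stretching of the two forming and breaking bonds in the imaginary mode.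

The remaining question is where the transition state stands on the path. The blind forecast that the transition state would be central holds: this is a central transition state.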